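`C=C/[CH:7]=[N+:9](/C)[CH2-:5].NC(=O)[CH:1]=[CH2:6]`

On C7 of `C=C/[CH:7]=[N+:9](/C)[CH2-:5]` sits a vinyl group, on N9 a methyl group, and C5 is a methylene end. As drawn, N9 carries the formal positive charge and C5 the formal negative charge. C7 is joined to N9 by a double bond and N9 to C5 by a single bond, so C7, N9 and C5 are a chain of three atoms with nitrogen at its centre and carbon at both ends. The second partner, `NC(=O)[CH:1]=[CH2:6]`, is acrylamide. Its carboxamide group stands on C1, and C1 is doubly bonded to C6, a methylene end that bears no group.

The product as drawn is `C=C[C@H:7]1[N:9](C)[CH2:5][C@@H:1](C(N)=O)[CH2:6]1`, a pyrrolidine: a saturated five-membered ring with one nitrogen and no formal charge. Going round it one meets N9, C5, C1, C6 and C7, and then N9 again. The vinyl group remains on C7, the methyl group on N9 and the carboxamide group on C1, while C5 and C6 are the two methylene carbons of the ring. C7 and C1 are its two stereocentres.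

Reading the two sides against each other, C7-C6 forms between the carbon that bears the vinyl group and the unsubstituted end of the alkene. C5-C1 forms between the methylene end on N9 and the carbon that bears the carboxamide group. These two new bonds close the ring in the same step, and C6-C1 and C7-N9 drop to single bonds. The transition state of this step has the exo shape, with the carbonyl of the carboxamide group s-trans to the reacting C6-C1 double bond. How high is the barrier to it?

No structure was relaxed in a solvent: each number there rests on single points at the gas-phase geometries and is set against the gas phase; energies are electronic, at B3LYP-D3(BJ)/def2-SVP, the barrier counted from the complex of the two partners; 0.5 kcal/mol or less counts as about the same. The calculation finds for this step a barrier of 3.0 kcal/mol in the gas phase. The carbonyl of the carboxamide group is attached to C1 and keeps its double bond as drawn. The conductor-like model lowers the barrier by 0.6 kcal/mol in acetonitrile and lowers it by 0.3 kcal/mol in toluene: the second counts as about the same as in the gas phase. SMD lowers the barrier by 0.4 kcal/mol in acetonitrile and leaves it unchanged to the tenth of a kcal/mol in toluene: both count as about the same as in the gas phase. The vinyl group on C7 also keeps its double bond as drawn. Which of the two continuum models is used, the conductor-like one or SMD, moves the barrier by no more than 0.5 kcal/mol for either solvent. Charges are IAO charges. The labelled atoms are C7 with its vinyl group, N9 with its methyl group, the methylene carbon C5, C1 with its carboxamide group and the methylene carbon C6; at them C7-C6 and C5-C1 form, and C6-C1 and C7-N9 drop to single bonds. The labelled atoms bear 0.11 e less charge, whatever its sign, at the transition state than at the reactant end of the path. In every 100 steps computed alike whose labelled atoms bear over 0.10 e less charge, signs aside, at the transition state, acetonitrile in the conductor-like model lowers the barrier in 31, raises it in 34 and leaves it about the same in 35: this step belongs to the 31 with the lower barrier; in SMD acetonitrile leaves this step's barrier about the same.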